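`C[C:6](=[CH2:1])[CH-:7][N+:8]#[C:4]c1ccc(F)cc1`

C4-C1, C4-N8, C6-C1, C7-C6: which of these bonds do you have to make, and which do you have to rewrite, in `C[C:6](=[CH2:1])[CH-:7][N+:8]#[C:4]c1ccc(F)cc1>>C[C:6]1=[CH:7][N:8]=[C:4](c2ccc(F)cc2)[CH2:1]1`? The step drawn here, read from left to right, is a 1,5-electrocyclisation of a C-vinyl nitrile ylide.

Start on the left. What do you have there? You have an open chain, a single molecule carrying two formal charges: plus on N8 and minus on C7, the two atoms being neighbours. C7 carries one hydrogen. Next along the chain comes C6, which holds a methyl group and a double bond to C1, the methylene end of the vinyl unit. At the other end of the chain stands C4, bearing the para-fluorophenyl group.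

Now look at the right. You again have one molecule, this time a neutral five-membered ring with one nitrogen in it. Which bond is new? It is C4-C1, the one bond that forms, and it joins the two ends of the chain. Is any bond gone outright? None is drawn as broken; what you have to rewrite is the bond multiplicity. C6-C1 drops to a single bond. C7-C6 rises to a double bond. C4-N8 is drawn triple on the left and double on the right. What has become of the formal charges on N8 and C7? On the right they are gone.

The two reaction energies told here are taken between the reactant and the product, each at its lowest located minimum, as the product side's energy less the reactant side's; throughout this class one molecule becomes another; energies, geometries and harmonic frequencies alike come from B3LYP-D3(BJ)/def2-SVP, gas phase. The correction of this step is +1.8 kcal/mol: its reaction energy is -42.3 kcal/mol in electronic energy and -40.5 kcal/mol with zero-point energy. Zero-point energy is what vibrations hold even at absolute zero; as many molecules leave as entered, and what changes is how stiff the vibrations are. Taking every class together, over 14,077 computed steps in which one molecule becomes another, none larger than 26 non-hydrogen atoms, the corrections centre on a median of 0.0 kcal/mol, with four in five between -0.9 kcal/mol and +1.8 kcal/mol; for a step whose class is not counted, that gives: the electronic reaction energy as it stands, margin 1.8 kcal/mol. Counting this class alone, 99 steps give a median correction of +1.9 kcal/mol, four in five between +1.6 kcal/mol and +2.1 kcal/mol; this step's own correction lies inside that range. To estimate the reaction energy with zero-point energy of a further step of this class, add 1.9 kcal/mol to its electronic reaction energy and allow 0.3 kcal/mol, as far as that range reaches from the median; it is the correction's spread that the margin measures: how accurate the reaction energy is at this level is another matter. Here the rule by the count of molecules leaves -42.3 kcal/mol as it stands, and the calculation gives -40.5 kcal/mol: a gap of 1.8 kcal/mol, inside that rule's margin of 1.8 kcal/mol. Worked with the class's median, -42.3 kcal/mol plus 1.9 kcal/mol comes to -40.4 kcal/mol, 0.1 kcal/mol from the computed -40.5 kcal/mol, inside the class's margin of 0.3 kcal/mol; of the two the class's rule lands nearer. On the same geometries the more reliable ωB97M-V/def2-TZVP gives this step an electronic reaction energy of -49.8 kcal/mol.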